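`O=[N+]([O-])c1cccc([C@:2]23[CH:5]=[CH:11][C@H:8]([CH:7]=[CH:10]2)[CH2:6][CH2:1]3)c1`

C2-C1 and C8-C6 are the two bonds that have to break in `O=[N+]([O-])c1cccc([C@:2]23[CH:5]=[CH:11][C@H:8]([CH:7]=[CH:10]2)[CH2:6][CH2:1]3)c1>>O=[N+]([O-])c1cccc(-[c:2]2[cH:5][cH:11][cH:8][cH:7][cH:10]2)c1.[CH2:6]=[CH2:1]`. As drawn, from left to right, this step is a retro-Diels-Alder loss of an alkene from a bicyclooctadiene to an arene. No bond has to be made between two atoms that are unconnected in the reactant.

The reactant has two bridgehead carbons, C2 and C8, joined by three bridges of two carbons each. One bridge is C5 and C11, with the double bond C5-C11 and with C5 bound to C2. The second is C10 and C7, with the double bond C7-C10 and with C10 bound to C2. The third is the saturated pair C1 and C6, with C1 bound to C2 and C6 bound to C8. C2 carries a phenyl ring that has a nitro group meta to this link, and C8 carries one hydrogen. C1 and C6 are methylene carbons with two hydrogens each, while C5, C11, C7 and C10 carry one hydrogen each.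

Two molecules stand on the product side. One is ethene, made of C6 and C1 with their hydrogens: C6-C1 rises to a double bond. The other is a biphenyl, in which C2, C5, C11, C8, C7 and C10 make up a six-membered benzene ring, and C2 is the ring carbon bound to the nitrophenyl ring. C2-C5, C2-C10, C11-C8 and C8-C7 are drawn single in the reactant and are benzene ring bonds in the product, as are C5-C11 and C7-C10, drawn double in the reactant.

Electronic energies in the gas phase are used throughout; reaction energies are differences between the separate, relaxed molecules of the two sides; both levels are run on one set of geometries, from B3LYP-D3(BJ)/def2-SVP. The reaction energy of this step is -6.6 kcal/mol at B3LYP-D3(BJ)/def2-SVP, -1.4 kcal/mol at ωB97M-V/def2-TZVP; the shift is +5.2 kcal/mol. Over 149 counted steps of this class, the median shift is +3.6 kcal/mol and eight of ten fall between +2.4 kcal/mol and +5.3 kcal/mol; this step, one of those counted, lies inside that span. On a further step of the class, the reaction energy at ωB97M-V/def2-TZVP is estimated as the one at B3LYP-D3(BJ)/def2-SVP plus 3.6 kcal/mol, with a margin of 1.7 kcal/mol (how far the span above reaches from its median); such a margin covers the move from one level to the other and says nothing of the error left at the second. Applied to this step, the rule turns -6.6 kcal/mol into -3.0 kcal/mol (plus 3.6 kcal/mol); the value computed at ωB97M-V/def2-TZVP is -1.4 kcal/mol, a gap of 1.6 kcal/mol, inside the margin.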